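`C[C:1](C)=[S+:8][O-:6].CC/[CH:5]=[CH:4]/C=O>>CC[C@@H:5]1[O:6][S:8][C:1](C)(C)[C@H:4]1C=O`

`C[C:1](C)=[S+:8][O-:6].O=C/[CH:4]=[CH:5]/c1ccco1>>C[C:1]1(C)[S:8][O:6][C@@H:5](c2ccco2)[C@@H:4]1C=O`

Read from left to right, both reactions drawn here are of one class: each is a 1,3-dipolar cycloaddition of a sulfine (a thiocarbonyl oxide) to an alkene.

Same in both: the sulfine, and the aldehyde frame it meets. In the sulfine, C1 carries two methyl groups and a double bond to S8, and S8 carries O6, with a formal plus charge on S8 and a formal minus charge on O6. The alkene partner is an unsaturated aldehyde, with a double bond between C4 and C5 and a formyl group on C4.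

In the ethyl member and the 2-furyl member alike, two bonds form: C1-C4 and O6-C5. None is drawn as breaking. C1-S8 drops to a single bond, and C4-C5 drops to a single bond.

The one group that changes is the one on C5: an ethyl group in the ethyl member, and in the 2-furyl member a five-membered ring of four carbons and one oxygen, attached through the carbon next to that ring oxygen. Either way, the group sits directly on a reacting atom: C5 is one end of the new bond O6-C5.

Each product is a neutral five-membered ring running C1, S8, O6, C5, C4. It keeps the two methyl groups on C1 and the formyl group on C4, and C4 and C5 are drawn as stereocentres.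

The zero of both barriers is the separated molecules; which barrier is the lower is said only for gaps over 1.0 kcal/mol; both levels are asked on one set of geometries, optimised at B3LYP-D3(BJ)/def2-SVP; the numbers compared are electronic energies in the gas phase.

At B3LYP-D3(BJ)/def2-SVP the barrier is 8.2 kcal/mol for the ethyl member and 10.1 kcal/mol for the 2-furyl member: the ethyl member has the lower one, by 1.9 kcal/mol.

At B3LYP-D3(BJ)/def2-TZVP, the ethyl member has a barrier of 18.1 kcal/mol and the 2-furyl member one of 20.2 kcal/mol; between the two lies a gap of 2.1 kcal/mol, the ethyl member being the lower.

Going from B3LYP-D3(BJ)/def2-SVP to B3LYP-D3(BJ)/def2-TZVP, the barrier of the ethyl member moves by +9.9 kcal/mol, that of the 2-furyl member by +10.1 kcal/mol; with its sign, as the 2-furyl member's barrier less the ethyl member's, the gap reads +1.9 kcal/mol and then +2.1 kcal/mol: a move of 0.2 kcal/mol.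

Taking the counted pairs of the class together, 436 pairs of 356 reactions, the median size of a barrier's move is 9.1 kcal/mol, that of a gap's move 0.9 kcal/mol; 1.5 kcal/mol or less holds for eight of ten gaps; of the 297 pairs whose gap is called at B3LYP-D3(BJ)/def2-SVP, the order is kept at B3LYP-D3(BJ)/def2-TZVP by 243, turned round by none and too close to call for 54; the count holds this pair too.

For a further pair of this class, the gap at B3LYP-D3(BJ)/def2-SVP carries over to B3LYP-D3(BJ)/def2-TZVP as it is, within 1.5 kcal/mol in eight cases of ten; against a gap's 0.9 kcal/mol, a barrier's own median move is 9.1 kcal/mol: twice as much or more; the 1.5 kcal/mol comes from the spread of the gaps' moves and holds nothing of the error of either level.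

The gap of this pair moves by 0.2 kcal/mol, which lies within the 1.5 kcal/mol of eight in ten; the pair's order holds: the ethyl member has the lower barrier at B3LYP-D3(BJ)/def2-SVP and at B3LYP-D3(BJ)/def2-TZVP.

How often such an estimate holds was counted on some computed cases of the class; for further cases it may hold less often.

The members are compared by their exo transition states, and the endo ones are left out.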